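What sits on the reacting atoms of `C[C:9](=[CH2:1])[O:6][CH2:3]/[CH:8]=[CH:7]/c1cccc(C#N)c1>>C[C:9]([CH2:1][C@@H:7](c1cccc(C#N)c1)[CH:8]=[CH2:3])=[O:6]`? C9 carries a methyl group and O6, and a double bond joins it to the methylene end C1. O6 is bonded to the methylene carbon C3, which is joined to C8. A double bond links C8 to C7, and C7 bears an aryl ring with a cyano group in the meta position.

What changes in the bonds? O6-C3 breaks and C1-C7 forms. C9-O6 and C3-C8 each rise to a double bond, while C1-C9 and C8-C7 each drop to a single bond. The step drawn here, read from left to right, is a Claisen-type [3,3]-sigmatropic rearrangement of an allyl vinyl or allyl aryl ether, sulfide or amine. At the saddle point the six atoms C1, C9, O6, C3, C8 and C7 lie as a ring in a boat form.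

How high should the barrier be? The forecaster reasoned that a boat eclipses its six atoms, which would add to the climb. The methyl group on C9 was thought to stabilize the forming carbonyl. The forecaster expected the aryl ring to stabilize partial radical or cationic character at C7, and it reasoned that this would compensate for the conjugation given up.

What should the balance of bonds be? The forecaster reasoned that trading a carbon-oxygen single bond and a carbon-carbon double bond for a carbon-oxygen double bond and a carbon-carbon single bond would be favorable, and it expected the lost styrene-type conjugation to cost some of that gain.

What does the calculation give for the climb? To fix the terms, here the level is ωB97M-V/def2-TZVP//B3LYP-D3(BJ)/def2-SVP in the gas phase, energies are told in electronic energy and a barrier is measured from the reactant at its lowest located minimum, save where something else is named. The saddle point stands at a barrier of 35.6 kcal/mol above the reactant at its lowest located minimum, in electronic energy at ωB97M-V/def2-TZVP//B3LYP-D3(BJ)/def2-SVP in the gas phase. For that climb, the blind forecast of 33.0 kcal/mol for the barrier in electronic energy above the reactant at its lowest located minimum at ωB97M-V/def2-TZVP//B3LYP-D3(BJ)/def2-SVP in the gas phase was 2.6 kcal/mol too low.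

Does the kind of energy alter the figure? The first correction brings a barrier of 34.0 kcal/mol above the reactant at its lowest located minimum, in electronic energy with zero-point energy at ωB97M-V/def2-TZVP//B3LYP-D3(BJ)/def2-SVP in the gas phase. The enthalpy of activation is the difference in enthalpy between the saddle point and the reactant, which counts the zero-point energy and the thermal energy of motion. Here the calculation has a barrier of 33.6 kcal/mol above the reactant at its lowest located minimum, in enthalpy at ωB97M-V/def2-TZVP//B3LYP-D3(BJ)/def2-SVP in the gas phase. Next comes a barrier of 35.2 kcal/mol above the reactant at its lowest located minimum, in free energy (harmonic, 1 atm) at ωB97M-V/def2-TZVP//B3LYP-D3(BJ)/def2-SVP in the gas phase. The low-mode treatment brings a barrier of 34.7 kcal/mol above the reactant at its lowest located minimum, in free energy (low modes after Grimme, 1 atm) at ωB97M-V/def2-TZVP//B3LYP-D3(BJ)/def2-SVP in the gas phase. A change of standard state brings a barrier of 35.2 kcal/mol above the reactant at its lowest located minimum, in free energy (harmonic, 1 M) at ωB97M-V/def2-TZVP//B3LYP-D3(BJ)/def2-SVP in the gas phase. With the low modes treated after Grimme, that change of standard state brings a barrier of 34.7 kcal/mol above the reactant at its lowest located minimum, in free energy (low modes after Grimme, 1 M) at ωB97M-V/def2-TZVP//B3LYP-D3(BJ)/def2-SVP in the gas phase.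

From where is the climb counted? The path has a starting point of its own, which brings a barrier of 35.0 kcal/mol above the minimum at the reactant end of the path, in electronic energy at ωB97M-V/def2-TZVP//B3LYP-D3(BJ)/def2-SVP in the gas phase.

Where does the step lead? The path ends at a reaction energy of -14.7 kcal/mol between the minima at the two ends of the path, in electronic energy at ωB97M-V/def2-TZVP//B3LYP-D3(BJ)/def2-SVP in the gas phase. The geometry level has a reaction energy of -13.2 kcal/mol between the minima at the two ends of the path, in electronic energy at B3LYP-D3(BJ)/def2-SVP in the gas phase. The calculation also has a reaction energy of -17.3 kcal/mol between the reactant and the product, each at its lowest located minimum, in electronic energy at ωB97M-V/def2-TZVP//B3LYP-D3(BJ)/def2-SVP in the gas phase. The blind forecast of -16.0 kcal/mol for the reaction energy in electronic energy between the reactant and the product, each at its lowest located minimum at ωB97M-V/def2-TZVP//B3LYP-D3(BJ)/def2-SVP in the gas phase was 1.3 kcal/mol too high, which counts as a hit.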